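`COC(=O)[C:5](C#N)=[N+:1]=[N-:7].CC[C:2](C)=[S:3]`

The ring of atoms in which the bonds change has five members at the saddle point: C5, N1, N7, C2 and S3. The reaction as drawn carries these labels: `COC(=O)[C:5](C#N)=[N+:1]=[N-:7].CC[C:2](C)=[S:3]>>CC[C@:2]1(C)[N:7]=[N:1][C@@:5](C#N)(C(=O)OC)[S:3]1`.

The step drawn here, read from left to right, is a 1,3-dipolar cycloaddition of a diazo compound to a thiocarbonyl group.

What are the two molecules? In the diazo compound, the diazo carbon C5 bears an ester group and a cyano group. N1 is double-bonded to C5 and carries the positive formal charge, and the terminal N7 carries the negative one. In the thiocarbonyl compound, C2 bears a methyl group and an ethyl group and is double-bonded to S3.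

Which bonds change? Two bonds form: C5-S3 joins the diazo carbon to sulfur, and N7-C2 joins the terminal nitrogen to the thiocarbonyl carbon. C5-N1 drops to a single bond, and S3-C2 drops to a single bond.

What is new in the product? It has a new five-membered ring holding one sulfur and two nitrogen atoms, and it carries no formal charge. S3 is now bonded to two carbons, and C5 and C2 each bear four single-bonded substituents, with a configuration drawn at each.

B3LYP-D3(BJ)/def2-SVP, gas phase, for energies, geometries and harmonic frequencies alike; in this class two molecules meet at the saddle point, and both barriers count from the separated molecules. Zero-point energy is what a molecule's vibrations keep at absolute zero; a barrier takes in its change from starting point to saddle point. This step's barrier is 7.8 kcal/mol in electronic energy and 8.7 kcal/mol with zero-point energy: a correction of +0.9 kcal/mol. 44 steps counted for the class: a median correction of +1.4 kcal/mol, four in five between +1.0 kcal/mol and +1.8 kcal/mol; this step's correction lies under that range. With only the electronic barrier of a further step in hand: add 1.4 kcal/mol, keep 0.4 kcal/mol as margin; at least four of five counted steps lay inside. Here: 9.2 kcal/mol by the sum, 8.7 kcal/mol by the calculation: 0.5 kcal/mol apart, outside the margin.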